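In `COc1cccc([C:5]2=[CH:7][C@@H:8]3O[C@H:4]2[CH:2]=[CH:9]3)c1>>COc1cccc([C:5]#[CH:7])c1.o1[cH:8][cH:9][cH:2][cH:4]1`, an aryl ring with a methoxy group meta to its point of attachment sits on C5. C7 carries one hydrogen, and so do C8, C4, C2 and C9. The bridging oxygen sits on C8 and on C4.

As drawn, from left to right, this step is a retro-Diels-Alder loss of an alkyne from a 7-oxanorbornadiene to a furan.

What is the molecule on the left? It is a bridged bicycle: a six-membered carbon ring spanned by one oxygen atom. The ring runs C5, C7, C8, C9, C2, C4 and back to C5. Two of its ring bonds are drawn double, C5-C7 and C9-C2, and the oxygen links the two ring carbons C8 and C4 across the ring.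

What stands on the right? There are two separate molecules. One is an alkyne, with the aryl ring on C5 and the hydrogen on C7 at the open end of the triple bond. The other is furan, a five-membered ring with one oxygen atom. Its ring runs from the oxygen through C8, C9, C2 and C4 and back to the oxygen.

Which bonds are gone, and which are new? C8-C7 breaks, and C4-C5 breaks. No bond joins two atoms that are unbonded on the left.

What becomes of the bonds between atoms that remain joined? C5-C7 rises to a triple bond. C8-C9 rises to a double bond, and C2-C4 rises to a double bond. C9-C2 drops to a single bond.

The energies are electronic, in the gas phase; by reaction energy is meant the difference between the separate, relaxed molecules of the two sides; one set of geometries, optimised at B3LYP-D3(BJ)/def2-SVP, serves both levels.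

This step's reaction energy is 4.6 kcal/mol at B3LYP/def2-SVP and 12.2 kcal/mol at B3LYP-D3(BJ)/def2-SVP: a shift of +7.6 kcal/mol.

In this class, with 242 steps counted, the shift has its median at +7.0 kcal/mol; +5.5 kcal/mol to +10.2 kcal/mol holds eight of ten; among those counted, this step lies inside that span.

Given a further step of the class, add 7.0 kcal/mol to its reaction energy at B3LYP/def2-SVP to estimate the one at B3LYP-D3(BJ)/def2-SVP, allowing 3.2 kcal/mol, that span's farthest reach from its median; such a margin covers the move from one level to the other and says nothing of the error left at the second.

Worked on this step, 4.6 kcal/mol plus 7.0 kcal/mol makes 11.6 kcal/mol; the value computed at B3LYP-D3(BJ)/def2-SVP is 12.2 kcal/mol, 0.6 kcal/mol away, inside the margin.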